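Which bonds change in the step `N#Cc1cccc(-c2cc[c:3]([N+:8]#[C-:6])cc2)c1>>N#Cc1cccc(-c2cc[c:3]([C:6]#[N:8])cc2)c1`, and how high is its barrier?

C3-C6 forms and C3-N8 breaks, and these two bonds are the whole of the change. C3 is a carbon of a benzene ring. In the reactant it carries the isocyano group through N8, and C6 is the terminal atom of that group. As drawn, N8 bears a formal positive charge and C6 a formal negative one. In the product C3 carries the same two atoms the other way round: C6 stands on the ring, N8 is the terminal atom, and neither bears a formal charge. C6 and N8 are joined by a triple bond on both sides of the arrow, so that link is no part of the change. The group has turned end for end on C3.

Nothing enters and nothing leaves. Reactant and product hold the same atoms in the same numbers, so they are isomers, and the step is a rearrangement within one molecule.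

The rest of the skeleton stays as drawn. Two six-membered benzene rings are joined by a single bond. On the ring that holds C3, this link between the rings stands para to C3. On the other ring a cyano group stands meta to the same link, and that group is untouched by the step. The reactant thus has one cyano group and one isocyano group, and the product has two cyano groups, one on each ring.

What remains to be answered is the height of the saddle point between the two arrangements, the one with C3 attached to N8 and the one with C3 attached to C6.

Each number in a solvent rests on single points at the gas-phase geometries, in electronic energy at B3LYP-D3(BJ)/def2-SVP, and is set against the gas phase; the barrier is counted from the minimum at the reactant end of the path; up to 0.5 kcal/mol counts as about the same.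

The calculation finds a barrier of 42.1 kcal/mol in the gas phase.

The conductor-like model raises the barrier by 0.2 kcal/mol in acetonitrile and raises it by 0.1 kcal/mol in toluene: both count as about the same as in the gas phase.

SMD lowers the barrier by 0.6 kcal/mol in acetonitrile and lowers it by 0.4 kcal/mol in toluene: the second counts as about the same as in the gas phase.

Between the conductor-like model and SMD the barrier differs most for acetonitrile: by 0.8 kcal/mol, SMD's being the lower.

By charge is meant the IAO charge.

As drawn, C3 is the ring carbon, N8 is the nitrogen and C6 the carbon of the isocyano group, and at these atoms C3-C6 forms and C3-N8 breaks.

Signs aside, the labelled atoms bear about as much charge at the transition state as at the reactant end of the path: within 0.10 e.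

Of every 100 of the 8,461 steps computed alike whose labelled atoms bear about as much charge, signs aside, at the transition state, within 0.10 e, acetonitrile in the conductor-like model lowers the barrier in 54, leaves it about the same in 33 and raises it in 13: this step is one of the 33 with about the same barrier; in SMD acetonitrile lowers this step's barrier.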